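Reading `[CH:7]#[N+:1][S-:3].CC(=O)c1ccc([C:2]#[CH:5])cc1>>CC(=O)c1ccc(-[c:2]2[cH:7][n:1][s:3][cH:5]2)cc1` for what has to be made and broken: C7-C2 and S3-C5 are the two new bonds, and each pair of atoms joined on the left stays joined on the right. The step drawn here, read from left to right, is a 1,3-dipolar cycloaddition of a nitrile sulfide to an alkyne.

On the left, `[CH:7]#[N+:1][S-:3]` is a chain of three heavy atoms: C7 carries one hydrogen and is triple-bonded to N1, N1 bears the formal plus charge, and S3, at the other end, bears the formal minus charge and has no further substituent. Its partner `[CH:5]#[C:2]c1ccc(C(C)=O)cc1` is a benzene ring with an acetyl group and an ethynyl group para to each other. In the ethynyl group, C2 is bonded to the benzene ring, and C5 is the terminal carbon with its hydrogen. The product `CC(=O)c1ccc(-[c:2]2[cH:7][n:1][s:3][cH:5]2)cc1` is a neutral isothiazole, a five-membered ring with sulfur and nitrogen adjacent, and its one substituent is the para-acetylphenyl group. The new bond C7-C2 links a hydrogen-bearing carbon to the aryl-bearing carbon, and the new bond S3-C5 links sulfur to the hydrogen-bearing end of the alkyne. C7-N1 and C2-C5, each drawn triple on the left, stand as ring bonds on the right.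

Electronic energies in the gas phase are used throughout; reaction energies are differences between the separate, relaxed molecules of the two sides; the two levels differ in how the energy is computed, not in the structures: the geometries are those of B3LYP-D3(BJ)/def2-SVP. The reaction energy of this step is -77.2 kcal/mol at B3LYP/def2-SVP, -83.6 kcal/mol at B3LYP-D3(BJ)/def2-SVP; the shift is -6.4 kcal/mol. Within the class, over 396 counted steps, the same change of level shifts the reaction energy by -8.8 kcal/mol in the median, by -10.6 kcal/mol to -7.0 kcal/mol in eight of ten; among those counted, this step lies over that span. With a further step of this class in hand, take 8.8 kcal/mol off the value at B3LYP/def2-SVP, and the result estimates that step's reaction energy at B3LYP-D3(BJ)/def2-SVP, allowing 1.8 kcal/mol (how far that span reaches from its median); the margin tells how well the one level can stand in for the other in this class, not how accurate either is. On this step: -77.2 kcal/mol less 8.8 kcal/mol gives -86.0 kcal/mol, against -83.6 kcal/mol at B3LYP-D3(BJ)/def2-SVP, a gap of 2.4 kcal/mol, outside the margin.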